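We begin at the board with what the forecaster saw, and with the first thought it brought. We write the drawing up: `C=[C:8](C)[C:4](=O)[N:3](N)[CH:9]=O>>C=[C:8](C)[CH:9]=O.N[N:3]=[C:4]=O`. The forecaster pictured one concerted fragmentation in which the formyl carbon passes from the amide nitrogen to the alkene carbon.

Let us read the drawing with that thought in mind. On the left, N3 carries an amino group and a formyl group, whose carbon is C9. N3 is also joined to the carbonyl carbon C4. C4 is bonded to C8, which bears a methyl group and a double bond to a methylene end. On the right, C9 is bonded to C8 in a conjugated enal, and N3 and C4 are doubly bonded in an isocyanate that keeps the amino group on N3. So one bond forms and two break: C8-C9 forms, C4-C8 breaks and N3-C9 breaks. N3-C4 rises to a double bond.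

That picture should bring C8, C4, N3 and C9 into a ring of four atoms at the transition state. The forecaster reasoned that such a cyclic arrangement would be costly. C9 would have to be partly bonded to N3 and C8 at once, and the forecaster expected poor overlap because the ring is small. Conjugation at C8 and donation from the amino group might help, but the forecaster judged that neither would remove the cost. The forecaster reasoned that two stable products would place the transition state near the middle of the path. At that point C4-C8 should be the longer of the two breaking bonds. The forecaster expected N3-C9 to stay somewhat shorter because it would start shorter.

Now we ask how tall the climb is. Energies are given in electronic energy at ωB97M-V/def2-TZVP//B3LYP-D3(BJ)/def2-SVP in the gas phase, unless something else is named, and a barrier is counted from the minimum at the reactant end of the path. The calculation gives a 78.8 kcal/mol barrier in electronic energy above the minimum at the reactant end of the path at ωB97M-V/def2-TZVP//B3LYP-D3(BJ)/def2-SVP in the gas phase. The blind forecast of 52.0 kcal/mol for the barrier in electronic energy above the minimum at the reactant end of the path at ωB97M-V/def2-TZVP//B3LYP-D3(BJ)/def2-SVP in the gas phase was 26.8 kcal/mol too low. For the step as a whole, we write down a reaction energy of 26.4 kcal/mol in electronic energy between the minima at the two ends of the path at ωB97M-V/def2-TZVP//B3LYP-D3(BJ)/def2-SVP in the gas phase.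

Let us draw the geometry next, and take the carbon-carbon bond that breaks. Along the path we note C4-C8 at 1.49 Å at the reactant end of the path and then C4-C8 at 1.97 Å at the transition state. The forecast of 2.15 Å for C4-C8 was 0.18 Å too long. The bond that links the nitrogen to the formyl carbon comes next. Here we note N3-C9 at 1.41 Å at the reactant end of the path and then N3-C9 at 1.61 Å at the transition state. The forecast of 1.95 Å for N3-C9 was 0.34 Å too long. For the new bond, the optimised structure has C8-C9 at 1.67 Å, and the path ends with C8-C9 at 1.50 Å at the product end of the path.

Lengths give us distances, and we also want to see how far each bond has travelled. Bond orders are Wiberg bond orders in the IAO basis and charges are IAO charges, at B3LYP-D3(BJ)/def2-SVP. Across the ring we find C8-C9 with a bond order of 0.73 at the transition state, C4-C8 with a bond order of 0.35 and N3-C9 with a bond order of 0.66. The fourth bond on our list stands with N3-C4 with a bond order of 1.46.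

We can also look at two of the ring carbons. The carbonyl carbon appears as C4 with a charge of 0.41 e at the reactant end of the path and then as C4 with a charge of 0.46 e at the transition state. The formyl carbon appears as C9 with a charge of 0.31 e at the reactant end of the path and then as C9 with a charge of 0.26 e at the transition state.

Now we measure each bond against its product value. C8-C9 has covered 72% of the way to its product bond order. C4-C8 has covered 65% of the way to its product bond order. N3-C9 has covered 40% of the way to its product bond order. The path runs in one stage, with a synchronicity of 0.84 at the transition state. The three forming and breaking bonds have made 59% of their change in bond order on average at the transition state. As for the look of the transition state, the blind forecast that the transition state would be central holds: this is a central transition state.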